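Looking at `Cc1ccc(/[N:7]=[CH:8]/[CH:6]=[C:4](/C)[CH3:9])cc1>>Cc1ccc([NH:7]/[CH:8]=[CH:6]\[C:4](C)=[CH2:9])cc1`, the forecaster pictured a hydrogen migrating from the methyl carbon C9 to the imine nitrogen N7 across a conjugated chain. It reasoned that the electrons of the chain would relocate while the hydrogen moved.

How high should such a shift climb? The forecaster argued that the shift would be allowed and would still cost energy, because the hydrogen would sit partly bonded between two atoms otherwise out of contact. The forecaster expected that cost to appear as the barrier of the step.

What should the saddle point look like? The forecaster assumed that a concerted hydrogen shift would have a fairly symmetric transition state, and it concluded that this one would be central. It expected both partial bonds to be stretched, with the breaking H9-C9 the longer of the two and the forming H9-N7 the shorter.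

What must change can be read from the drawing. As drawn, from left to right, this step is a [1,5] sigmatropic shift of hydrogen from a methyl group, cis to the imine carbon and facing the lone pair of nitrogen, to the nitrogen of a 1-azadiene, giving a dienamine. In the drawn reactant, C4 carries two methyl groups and a double bond to C6, C6 is joined by a single bond to C8, and C8 has a double bond to N7, which also bears the ring with its para methyl group. H9 sits on C9, one of those two methyl groups. On the way to the product, H9-N7 forms and H9-C9 breaks. C9-C4 rises to a double bond, and so does C6-C8, while C4-C6 and C8-N7 each drop to a single bond. C9 ends as a methylene end.

What motion crosses the top of the path? The calculation locates a saddle point with a single imaginary frequency of 1813i cm-1. H9-N7 makes up 52% of the stretching of the two forming and breaking bonds in the imaginary mode. H9-C9 makes up 48% of the stretching of the two forming and breaking bonds in the imaginary mode.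

How long are the two bonds to the travelling hydrogen? The methyl carbon begins with H9-C9 measuring 1.10 Å at the reactant end of the path. The optimised saddle point has H9-C9 measuring 1.40 Å at the transition state. The forecast of 1.40 Å for H9-C9 proved exactly right, which counts as a hit. On the nitrogen side, the same structure has H9-N7 measuring 1.32 Å. The forecast of 1.28 Å for H9-N7 proved 0.04 Å too short, which counts as a hit. The dienamine then has H9-N7 measuring 1.02 Å at the product end of the path.

For the next question, bond orders are Wiberg bond orders in the IAO basis and charges are IAO charges. How far have the bonds come at the saddle point? The two bonds to hydrogen stand at a bond order of 0.44 for H9-N7 at the transition state and a bond order of 0.44 for H9-C9. On the chain, the calculation has a bond order of 1.33 for C9-C4 and a bond order of 1.36 for C6-C8. Their neighbours show a bond order of 1.43 for C4-C6 and a bond order of 1.49 for C8-N7. H9-N7 has made 50% of its change in bond order, and H9-C9 has made 53% of its change in bond order. The two forming and breaking bonds have made 52% of their change in bond order on average. The computed structure also has a synchronicity of 0.97 at the transition state. At the transition state, H9-C9 and H9-N7 are about equally far along. The path runs in one stage. The blind forecast that the transition state would be central holds: the transition state is central.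

What do the charges show at the three atoms around the hydrogen shift? The travelling hydrogen carries a charge of 0.16 e on H9 at the reactant end of the path, beside a charge of 0.22 e on H9 at the transition state. The methyl carbon has a charge of -0.39 e on C9 at the reactant end of the path, beside a charge of -0.47 e on C9 at the transition state. The imine nitrogen has a charge of -0.28 e on N7 at the reactant end of the path, beside a charge of -0.24 e on N7 at the transition state.

That leaves the energy, and first the convention: unless something else is named, barriers are counted from the minimum at the reactant end of the path and given in electronic energy, in the gas phase, at B3LYP-D3(BJ)/def2-SVP. What separates the two ends of the path? The calculation puts there a reaction energy of 1.8 kcal/mol in electronic energy between the minima at the two ends of the path at B3LYP-D3(BJ)/def2-SVP in the gas phase.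

Does a surrounding medium touch the climb? Going from the gas phase to a conductor-like polarizable continuum model of toluene at B3LYP-D3(BJ)/def2-SVP, in electronic energy, moves the barrier, counted from the minimum at the reactant end of the path, by 0.2 kcal/mol: the two values count as about the same. Going from the gas phase to the SMD (solvation model based on density) continuum model of toluene at B3LYP-D3(BJ)/def2-SVP, in electronic energy, moves the barrier, counted from the minimum at the reactant end of the path, by 0.3 kcal/mol: the two values count as about the same. Going from the gas phase to a conductor-like polarizable continuum model of acetonitrile at B3LYP-D3(BJ)/def2-SVP, in electronic energy, moves the barrier, counted from the minimum at the reactant end of the path, by 0.5 kcal/mol: the two values count as about the same. Going from the gas phase to the SMD (solvation model based on density) continuum model of acetonitrile at B3LYP-D3(BJ)/def2-SVP, in electronic energy, moves the barrier, counted from the minimum at the reactant end of the path, by 0.6 kcal/mol: the two values count as about the same.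

How high is the climb itself? One computed value is a barrier of 29.2 kcal/mol in electronic energy above the minimum at the reactant end of the path at B3LYP-D3(BJ)/6-31G(d)//B3LYP-D3(BJ)/def2-SVP in the gas phase. Next comes a barrier of 28.3 kcal/mol in electronic energy above the minimum at the reactant end of the path at M06-2X/6-311+G(d,p)//B3LYP-D3(BJ)/def2-SVP in the gas phase. Beside it stands a barrier of 28.1 kcal/mol in electronic energy above the minimum at the reactant end of the path at ωB97X-D/6-311+G(d,p)//B3LYP-D3(BJ)/def2-SVP in the gas phase. The series closes with a barrier of 25.3 kcal/mol in electronic energy above the minimum at the reactant end of the path at B3LYP-D3(BJ)/def2-SVP in the gas phase. The blind forecast of 33.0 kcal/mol for the barrier in electronic energy above the minimum at the reactant end of the path at B3LYP-D3(BJ)/def2-SVP in the gas phase proved 7.7 kcal/mol too high.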